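I start from the drawing: `[H]/[N:5]=[N:9]/C(N)=O.C[O:8][CH3:7]>>C[O:8][N:9](C(N)=O)[NH:5][CH3:7]`. The forecaster pictured a methyl group handed from O8 to N5 inside a small ring. The forecaster reasoned that the incoming nitrogen and the departing oxygen would sit on one side of C7. That arrangement should leave the carbon poorly stabilized. The forecaster judged the ether oxygen a weak leaving group because it carried no positive charge. The carbamoyl group should give the developing charges only limited support. The forecaster concluded that the climb would be hard. The forecaster pictured the carbon-oxygen bond stretched but still present. The forecaster expected the carbon-nitrogen bond to be partly formed by then. The breaking bond should be slightly shorter than the forming one. The forecaster concluded that the transition state would be central.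

Now I fix the atoms. Partner A is `C[O:8][CH3:7]`, which bears C7 and O8, and partner B is `[H]/[N:5]=[N:9]/C(N)=O`, which bears N5 and N9. C7 is a methyl carbon on O8. N5 and N9 share the double bond, and N9 carries the carbamoyl group. C7-O8 breaks. C7-N5 forms, and O8-N9 forms. N9-N5 drops to a single bond. In the product N9 bears O8 and the carbamoyl group, and N5 bears C7. At the transition state C7, O8, N9 and N5 form a ring of four atoms. That is my map, and I commit to it.

Next I go to the saddle point itself. The calculation locates it with a single imaginary frequency of 556i cm-1. I want to see which motions make up that mode. Of the stretching of the three forming and breaking bonds in the imaginary mode, C7-N5 makes up 59%. Of the stretching of the three forming and breaking bonds in the imaginary mode, C7-O8 makes up 40%. Of the stretching of the three forming and breaking bonds in the imaginary mode, O8-N9 makes up 1%.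

Now the geometry, one bond at a time. Take the breaking bond. The path opens with C7-O8 measuring 1.41 Å at the reactant end of the path and reaches C7-O8 measuring 2.15 Å at the transition state. The forecast of 1.95 Å for C7-O8 came out 0.20 Å too short.

I move to the bond between carbon and nitrogen. The optimised structure has C7-N5 measuring 2.04 Å. The forecast of 2.05 Å for C7-N5 came out 0.01 Å too long, which counts as a hit. The same bond finishes with C7-N5 measuring 1.45 Å at the product end of the path.

One new bond remains. The saddle point holds O8-N9 measuring 2.34 Å at the transition state, and the path closes with O8-N9 measuring 1.45 Å at the product end of the path.

Geometry is settled, so I turn to the height of the climb. Barriers are counted from the separated molecules; unless something else is named they are given in electronic energy, in the gas phase, at B3LYP-D3(BJ)/def2-SVP. The calculation gives a barrier of 71.1 kcal/mol in electronic energy above the separated molecules at B3LYP-D3(BJ)/def2-SVP in the gas phase. The blind forecast of 58.0 kcal/mol for the barrier in electronic energy above the separated molecules at B3LYP-D3(BJ)/def2-SVP in the gas phase came out 13.1 kcal/mol too low.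

Where does that energy sit? I take the partners one at a time. Partner A carries an electronic distortion energy of partner A of 82.3 kcal/mol at B3LYP-D3(BJ)/def2-SVP in the gas phase. Partner B carries an electronic distortion energy of partner B of 3.4 kcal/mol at B3LYP-D3(BJ)/def2-SVP in the gas phase. Between them stands an electronic interaction energy of -14.5 kcal/mol between the two distorted partners at the transition state at B3LYP-D3(BJ)/def2-SVP in the gas phase.

Then the frontier orbitals. The gap from the HOMO of partner A to the LUMO of partner B, 4.8 eV, is smaller than the gap from the HOMO of partner B to the LUMO of partner A, 8.0 eV.

Now the electrons and the bonds. By bond order is meant the Wiberg bond order in the IAO basis, by charge the IAO charge. Partner A has taken up 0.18 e of charge at the transition state, and partner B has given up 0.18 e of charge at the transition state.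

I read the bonds in turn. The saddle point has a bond order of 0.43 for C7-N5 at the transition state, a bond order of 0.14 for O8-N9 and a bond order of 0.40 for C7-O8. The old double bond stands at a bond order of 1.84 for N9-N5.

How far has each bond come? C7-N5 has covered 42% of the way to its product bond order. O8-N9 has covered 16% of the way to its product bond order. C7-O8 has covered 59% of the way to its product bond order. The path as a whole comes next. The path runs in two stages through a single transition state, with no minimum between them. The three forming and breaking bonds have made 39% of their change in bond order on average at the transition state. The blind forecast that the transition state would be central does not hold: the transition state is early. On the same geometries the more reliable ωB97M-V/def2-TZVP puts this step's barrier about 7 kcal/mol higher than B3LYP-D3(BJ)/def2-SVP does, which would make it about 78 kcal/mol.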